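Let us start with what is drawn on the board. In `CO[C:5]1([OH:8])C[CH:2]1C`, C5 carries a methoxy group and a hydroxyl group, and H8 is the hydroxyl hydrogen on O8. C5 belongs to a three-membered ring, with C2 as its neighbour in that ring. C2 carries a methyl group, and the third ring carbon is a methylene. The partner is `O=[C:1]=[NH:9]`, where C1 stands between an oxygen and N9. The product is `CO[C:5](C[CH:2](C)[C:1](=O)[NH2:9])=[O:8]`, an open chain with an ester group at C5 and an amide group at C1.

Reading across, we see that C2-C5 breaks, so the three-membered ring opens, and C2-C1 is the new bond. O8-H8 breaks and N9-H8 forms. C5-O8 rises to a double bond, and C1-N9 drops to a single bond. All of this belongs to one step, and at the saddle point the reacting atoms form a ring of six atoms.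

We take the saddle point and the minima on both sides from an optimisation at B3LYP-D3(BJ)/def2-SVP, and every other level here is a single point on those structures. How high is the barrier at the level of the geometry? And how far does the number differ from level to level?

Energies are given in electronic energy at B3LYP-D3(BJ)/def2-SVP in the gas phase, unless something else is named, and a barrier is counted from the separated molecules. On that footing, the calculation gives a barrier of 26.7 kcal/mol in electronic energy above the separated molecules at B3LYP-D3(BJ)/def2-SVP in the gas phase.

We begin the single points with the level that keeps the basis set of the geometry. Here the step has a barrier of 33.7 kcal/mol in electronic energy above the separated molecules at B3LYP/def2-SVP//B3LYP-D3(BJ)/def2-SVP in the gas phase. Going from B3LYP-D3(BJ)/def2-SVP to B3LYP/def2-SVP//B3LYP-D3(BJ)/def2-SVP, in electronic energy in the gas phase, raises the barrier, counted from the separated molecules, by 7.0 kcal/mol.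

Two levels with a new functional and a new basis set remain, and we take them one at a time. For the next one, we write down a barrier of 34.6 kcal/mol in electronic energy above the separated molecules at M06-2X/def2-TZVP//B3LYP-D3(BJ)/def2-SVP in the gas phase. Going from B3LYP-D3(BJ)/def2-SVP to M06-2X/def2-TZVP//B3LYP-D3(BJ)/def2-SVP, in electronic energy in the gas phase, raises the barrier, counted from the separated molecules, by 7.9 kcal/mol.

The last single point on these structures brings a barrier of 34.4 kcal/mol in electronic energy above the separated molecules at ωB97M-V/def2-TZVP//B3LYP-D3(BJ)/def2-SVP in the gas phase. Going from B3LYP-D3(BJ)/def2-SVP to ωB97M-V/def2-TZVP//B3LYP-D3(BJ)/def2-SVP, in electronic energy in the gas phase, raises the barrier, counted from the separated molecules, by 7.7 kcal/mol.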